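`O=c1o[cH:3][c:5](C(F)(F)F)[cH:6][cH:2]1.CC(C)(C)[C:8]#[CH:7]>>CC(C)(C)[C:8]1=[CH:7][C@H:2]2C(=O)O[C@@H:3]1[C:5](C(F)(F)F)=[CH:6]2`

`O=c1o[cH:3][c:5](C(F)(F)F)[cH:6][cH:2]1.CS[C:8]#[CH:7]>>CS[C:8]1=[CH:7][C@H:2]2C(=O)O[C@@H:3]1[C:5](C(F)(F)F)=[CH:6]2`

One class holds both reactions shown: taken from left to right as drawn, either one is a Diels-Alder reaction of a 2-pyrone with an alkyne.

The single change between the two structures is the group on C8: a tert-butyl group in the tert-butyl member, a methylthio group in the methylthio member. On the left-hand side of each reaction stand two molecules: the pyrone, with a trifluoromethyl group on C5, and a terminal alkyne whose triple bond joins C7, which carries hydrogen, to C8. On the right-hand side stands one molecule, a bridged bicyclic lactone. Its carbocycle has six ring atoms, all of them carbon. Two bonds form in both reactions, C2-C7 and C3-C8, and they link the two molecules of the left-hand side; C2 and C3 are the bridgeheads of the product. No bond between labelled atoms is gone outright. The remaining changes are changes of drawn bond order: C7-C8 drops from a triple to a double bond, C2-C6 and C5-C3 each drop to a single bond, and C6-C5 rises to a double bond. The changed group is attached directly to C8 on both sides, so it sits on an atom whose bonds change. On the left-hand side C8 is the substituted end of the alkyne. On the right-hand side it is an alkene carbon of a two-carbon bridge, bonded to the bridgehead C3 through the new bond. The tert-butyl group is attached through its quaternary carbon, the methylthio group through sulfur.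

The structures of reactants and products were optimised once, in the gas phase, and both media use them; for both members the reaction energy is taken between the separate, relaxed molecules of the two sides, right-hand side less left-hand side; lower means further towards the negative; at 1.0 kcal/mol or less apart, two reaction energies are too close to call; only the medium changes; the reaction energies stay electronic and at B3LYP-D3(BJ)/def2-SVP.

In the gas phase the tert-butyl member shows a reaction energy of -40.3 kcal/mol, the methylthio member one of -41.4 kcal/mol; the difference comes to 1.1 kcal/mol, and the lower value belongs to the methylthio member.

The reaction energies in a conductor-like polarizable continuum model of toluene are -39.4 kcal/mol (the tert-butyl member) and -40.7 kcal/mol (the methylthio member): the methylthio member is lower in reaction energy by 1.3 kcal/mol.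

Run the methylthio member's reaction forwards and the tert-butyl member's backwards, on paper: the energy of that exchange is the methylthio member's reaction energy less the tert-butyl member's.

The step from the gas phase to the conductor-like model of toluene changes the reaction energy of the tert-butyl member by +0.9 kcal/mol and that of the methylthio member by +0.7 kcal/mol: the difference goes from -1.1 kcal/mol to -1.3 kcal/mol, a change of 0.2 kcal/mol.

In this class, where 533 pairs of 315 reactions are counted, the median shift of a reaction energy is 1.1 kcal/mol in size, the median change of a difference 0.3 kcal/mol; eight in ten differences change by 0.5 kcal/mol or less; ranking is possible in the gas phase for 414 pairs: in the conductor-like model of toluene the ranking comes out the same in 395, opposite in none, too close to call in 19; this pair is part of that count.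

For a pair of the class that was not counted, no correction is applied: the difference in the gas phase is taken over in the conductor-like model of toluene, and eight times out of ten that misses by 0.5 kcal/mol or less; the lower member stays the lower in 395 of 414 pairs that can be ranked; one reaction energy alone shifts by 1.1 kcal/mol in the median, at least double the 0.3 kcal/mol of a difference; what is measured is the change of medium, not the error of the continuum model.

Held against that rule, this pair's difference changes by 0.2 kcal/mol, within the rule's 0.5 kcal/mol; in the gas phase as in the conductor-like model of toluene, the lower reaction energy belongs to the methylthio member.

How often such an estimate holds was counted on some computed cases of the class; for further cases it may hold less often.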